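Look at the drawn reactant, `[CH:5]#[C:4][CH2:3][O:1][C:9](=[CH2:6])C(F)(F)F`, with me. C9 carries the trifluoromethyl group, O1 and a double bond to the methylene end C6. O1 also holds C3, a methylene carbon, and C3 is joined to C4, which has a triple bond to the terminal carbon C5. What does the product, `[CH2:3]=[C:4]=[CH:5][CH2:6][C:9](=[O:1])C(F)(F)F`, ask of these atoms? The new bond C6-C5 forms, and O1-C3 breaks. C9-O1 rises to a double bond, C6-C9 drops to a single bond, C3-C4 rises to a double bond, and C4-C5 ends as a double bond.

At the saddle point the reacting atoms O1, C3, C4, C5, C6 and C9 form a ring of six atoms. That saddle point and the minima on both sides were optimised at B3LYP-D3(BJ)/def2-SVP, and every other level you meet here is a single point on those geometries. What is open, then? How high is the barrier at each level, and how far does its number differ from one level to another?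

One convention comes ahead of any number: the level is B3LYP-D3(BJ)/def2-SVP in the gas phase and the energies are given in electronic energy, unless something else is named; a barrier is counted from the reactant at its lowest located minimum. Begin where the geometries were found, with a barrier in electronic energy above the reactant at its lowest located minimum at B3LYP-D3(BJ)/def2-SVP in the gas phase that comes to 24.5 kcal/mol. Now take B3LYP/def2-SVP, which shares its basis set with the geometry's own level. There you get a barrier in electronic energy above the reactant at its lowest located minimum at B3LYP/def2-SVP//B3LYP-D3(BJ)/def2-SVP in the gas phase that comes to 27.2 kcal/mol. Change the basis set and keep the name of the functional, and on those same geometries you get a barrier in electronic energy above the reactant at its lowest located minimum at B3LYP-D3(BJ)/def2-TZVP//B3LYP-D3(BJ)/def2-SVP in the gas phase that comes to 23.8 kcal/mol. Two other functionals come on that basis set. One yields a barrier in electronic energy above the reactant at its lowest located minimum at ωB97M-V/def2-TZVP//B3LYP-D3(BJ)/def2-SVP in the gas phase that comes to 29.1 kcal/mol. The other yields a barrier in electronic energy above the reactant at its lowest located minimum at ωB97X-D/def2-TZVP//B3LYP-D3(BJ)/def2-SVP in the gas phase that comes to 29.7 kcal/mol.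

Now the two ends of the step: what separates the product from the reactant? The geometry's own level has a reaction energy of -24.1 kcal/mol in electronic energy between the separate, relaxed molecules of the two sides at B3LYP-D3(BJ)/def2-SVP in the gas phase. Its neighbour on the same basis set returns a reaction energy of -23.9 kcal/mol in electronic energy between the separate, relaxed molecules of the two sides at B3LYP/def2-SVP//B3LYP-D3(BJ)/def2-SVP in the gas phase. On the other basis set you find a reaction energy of -23.4 kcal/mol in electronic energy between the separate, relaxed molecules of the two sides at B3LYP-D3(BJ)/def2-TZVP//B3LYP-D3(BJ)/def2-SVP in the gas phase. The two remaining functionals bring a reaction energy of -22.0 kcal/mol in electronic energy between the separate, relaxed molecules of the two sides at ωB97M-V/def2-TZVP//B3LYP-D3(BJ)/def2-SVP in the gas phase and a reaction energy of -23.7 kcal/mol in electronic energy between the separate, relaxed molecules of the two sides at ωB97X-D/def2-TZVP//B3LYP-D3(BJ)/def2-SVP in the gas phase.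

How far does each barrier lie from the one at the geometry's own level? Take the levels in the same order. Set against B3LYP-D3(BJ)/def2-SVP, B3LYP/def2-SVP//B3LYP-D3(BJ)/def2-SVP raises the barrier, counted from the reactant at its lowest located minimum, by 2.7 kcal/mol, both in electronic energy in the gas phase. On the other basis set, set against B3LYP-D3(BJ)/def2-SVP, B3LYP-D3(BJ)/def2-TZVP//B3LYP-D3(BJ)/def2-SVP moves the barrier, counted from the reactant at its lowest located minimum, by 0.6 kcal/mol, which counts as about the same, both in electronic energy in the gas phase. With the next functional, set against B3LYP-D3(BJ)/def2-SVP, ωB97M-V/def2-TZVP//B3LYP-D3(BJ)/def2-SVP raises the barrier, counted from the reactant at its lowest located minimum, by 4.6 kcal/mol, both in electronic energy in the gas phase. And to close the list, set against B3LYP-D3(BJ)/def2-SVP, ωB97X-D/def2-TZVP//B3LYP-D3(BJ)/def2-SVP raises the barrier, counted from the reactant at its lowest located minimum, by 5.3 kcal/mol, both in electronic energy in the gas phase.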